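Which bonds have to be made and broken in `Cl[C:4][CH2:6]Cc1ccccc1>>Cl/[CH:4]=[CH:6]/Cc1ccccc1`?

The step drawn here, read from left to right, is a 1,2-shift of hydrogen in a singlet carbene.

H6-C4 forms and H6-C6 breaks: H6 passes from C6 to C4. The drawing also changes C6-C4, which rises to a double bond.

What is the molecule on the left? It is an open chain with a phenyl ring at one end and a carbene carbon, C4, at the other. C4 carries a chlorine atom and is bonded to C6, and it has no hydrogen. C6 is a methylene carbon that holds H6 and a second hydrogen, and its fourth bond goes to the methylene carbon of a benzyl group.

What is the molecule on the right? It is an alkene with its double bond between C4 and C6. C4 carries the chlorine atom and the former H6. C6 carries one hydrogen and the benzyl group.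

How do these groups lie across the double bond? As drawn, the chlorine atom on C4 and the benzyl group on C6 stand trans, on opposite sides of C6-C4.

How do the two sides compare in composition? They are neutral isomers.

A reaction energy is the difference between the reactant and the product, each at its lowest located minimum; electronic energies in the gas phase are used throughout; the two levels differ in how the energy is computed, not in the structures: the geometries are those of B3LYP-D3(BJ)/def2-SVP.

This step's reaction energy is -60.8 kcal/mol at B3LYP-D3(BJ)/def2-SVP and -59.9 kcal/mol at B3LYP-D3(BJ)/def2-TZVP: the reaction energy shifts by +0.9 kcal/mol.

Among the 117 steps counted for this class, the same change of level shifts the reaction energy by +1.5 kcal/mol in the median, by +0.7 kcal/mol to +2.2 kcal/mol in eight of ten; this step is among those counted and lies inside that span.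

As to a further step of the class, add 1.5 kcal/mol to the value at B3LYP-D3(BJ)/def2-SVP, and the result estimates that step's reaction energy at B3LYP-D3(BJ)/def2-TZVP; 0.8 kcal/mol is the margin, as far as that span reaches from the median; the margin tells how well the one level can stand in for the other in this class, not how accurate either is.

On this step: -60.8 kcal/mol plus 1.5 kcal/mol gives -59.3 kcal/mol; the value computed at B3LYP-D3(BJ)/def2-TZVP is -59.9 kcal/mol; the difference, 0.6 kcal/mol, is inside the margin.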